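Can you walk me through the ways these two molecules can join, and what the calculation says about each one?

Gladly. All four paths start from the same two molecules, the diene `O=[N+]([O-])/[CH:2]=[CH:9]/[CH:1]=[CH2:8]` and the dienophile `FC(F)[CH:5]=[O:6]`. On the diene, C2 carries the nitro group and C8 is the methylene end. On the dienophile, C5 carries the difluoromethyl group and is double-bonded to O6. What differs first is which end meets which. On the meta paths, C8-C5 and C2-O6 form, as drawn in `O=[N+]([O-])/[CH:2]=[CH:9]/[CH:1]=[CH2:8].FC(F)[CH:5]=[O:6]>>O=[N+]([O-])[C@@H:2]1[CH:9]=[CH:1][CH2:8][C@@H:5](C(F)F)[O:6]1`. On the ortho paths, C2-C5 and C8-O6 form, as drawn in `O=[N+]([O-])/[CH:2]=[CH:9]/[CH:1]=[CH2:8].FC(F)[CH:5]=[O:6]>>O=[N+]([O-])[C@H:2]1[CH:9]=[CH:1][CH2:8][O:6][C@@H:5]1C(F)F`. Each of these pairings then comes under two names, exo and endo. Exo meta leads to `O=[N+]([O-])[C@@H:2]1[CH:9]=[CH:1][CH2:8][C@@H:5](C(F)F)[O:6]1`, exo ortho to `O=[N+]([O-])[C@H:2]1[CH:9]=[CH:1][CH2:8][O:6][C@@H:5]1C(F)F`, endo ortho to `O=[N+]([O-])[C@@H:2]1[CH:9]=[CH:1][CH2:8][O:6][C@@H:5]1C(F)F` and endo meta to `O=[N+]([O-])[C@@H:2]1[CH:9]=[CH:1][CH2:8][C@H:5](C(F)F)[O:6]1`. Each product is a ring of six atoms with one oxygen in it. On every path C5-O6, C2-C9 and C1-C8 drop to single bonds, and C1-C9 rises to a double bond. At each transition state the reacting atoms form a ring of six atoms.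

That leaves three open questions. How far has each new bond come at each transition state? How high is each barrier? What goes along with those barriers?

For the bonds, one note on terms: the bond orders are of Wiberg's kind, in the IAO basis and the charges are IAO charges, at B3LYP-D3(BJ)/def2-SVP. For the energies, energies are given in electronic energy at ωB97M-V/def2-TZVP//B3LYP-D3(BJ)/def2-SVP in the gas phase and a barrier is counted from the separated molecules, unless something else is named.

Begin with exo meta. There C8-C5 stands at 46% of its change in bond order at the transition state of the exo meta path, and C2-O6 stands at 33% of its change in bond order. This path has a barrier on the exo meta path of 23.2 kcal/mol in electronic energy above the separated molecules at ωB97M-V/def2-TZVP//B3LYP-D3(BJ)/def2-SVP in the gas phase.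

Exo ortho makes its other pair of bonds: C2-C5 stands at 40% of its change in bond order at the transition state of the exo ortho path, and C8-O6 stands at 38% of its change in bond order. This path comes to a barrier on the exo ortho path of 21.7 kcal/mol in electronic energy above the separated molecules at ωB97M-V/def2-TZVP//B3LYP-D3(BJ)/def2-SVP in the gas phase.

Endo ortho makes that same pair: C2-C5 stands at 45% of its change in bond order at the transition state of the endo ortho path, and C8-O6 stands at 37% of its change in bond order. Its transition state shows a barrier on the endo ortho path of 21.1 kcal/mol in electronic energy above the separated molecules at ωB97M-V/def2-TZVP//B3LYP-D3(BJ)/def2-SVP in the gas phase.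

Endo meta returns to the first pair: C8-C5 stands at 49% of its change in bond order at the transition state of the endo meta path, and C2-O6 stands at 29% of its change in bond order. Here the calculation has a barrier on the endo meta path of 22.4 kcal/mol in electronic energy above the separated molecules at ωB97M-V/def2-TZVP//B3LYP-D3(BJ)/def2-SVP in the gas phase.

Now set the paths side by side, beginning with the two ortho paths: the barrier in electronic energy above the separated molecules at ωB97M-V/def2-TZVP//B3LYP-D3(BJ)/def2-SVP in the gas phase of the endo ortho path and that of the exo ortho path lie 0.6 kcal/mol apart, which counts as about the same. The endo ortho path and the exo ortho path lie too close to name a winner. Within the exo pair, the barrier in electronic energy above the separated molecules at ωB97M-V/def2-TZVP//B3LYP-D3(BJ)/def2-SVP in the gas phase on the exo meta path, 23.2 kcal/mol, is higher than that on the exo ortho path, 21.7 kcal/mol. Within the endo pair, the barrier in electronic energy above the separated molecules at ωB97M-V/def2-TZVP//B3LYP-D3(BJ)/def2-SVP in the gas phase on the endo ortho path, 21.1 kcal/mol, is lower than that on the endo meta path, 22.4 kcal/mol. Between the two meta paths, the barrier in electronic energy above the separated molecules at ωB97M-V/def2-TZVP//B3LYP-D3(BJ)/def2-SVP in the gas phase on the exo meta path, 23.2 kcal/mol, and that on the endo meta path, 22.4 kcal/mol, are about the same.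

Where does each transition state stand along its path? The transition state of the exo meta path is early, and the transition state of the exo ortho path is early. The transition state of the endo meta path is early, and the transition state of the endo ortho path is central. Which new bond has come further on endo meta? C8-C5 is further along than C2-O6 at the transition state of the endo meta path.

And the charges on the two diene ends at the transition states? Exo meta shows -0.28 e on C8 at the transition state of the exo meta path and 0.04 e on C2. Endo meta shows -0.27 e on C8 at the transition state of the endo meta path and 0.03 e on C2. Exo ortho shows -0.13 e on C2 at the transition state of the exo ortho path and -0.10 e on C8. Endo ortho shows -0.12 e on C2 at the transition state of the endo ortho path and -0.11 e on C8.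

Now the reaction energies. In rising order of the reaction energy in electronic energy between the separate, relaxed molecules of the two sides at ωB97M-V/def2-TZVP//B3LYP-D3(BJ)/def2-SVP in the gas phase: the exo meta path, -37.4 kcal/mol; the endo meta path, -34.9 kcal/mol; the endo ortho path, -31.2 kcal/mol, and the exo ortho path, -30.7 kcal/mol, about the same. Does the reaction energy go along with the barrier here? Among the four paths, in every pair that differs in both, the lower barrier in electronic energy above the separated molecules at ωB97M-V/def2-TZVP//B3LYP-D3(BJ)/def2-SVP in the gas phase goes with the higher reaction energy between the separate, relaxed molecules of the two sides.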